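Read as drawn, the step is `COC(=O)c1ccc([C@@H](C)[CH:8]=[O+:5][BH3-:1])cc1>>COC(=O)c1ccc([C@@H](C)[CH2:8][O:5][BH2:1])cc1`. The step drawn here, read from left to right, is a hydride shift from boron to carbon in the Lewis adduct of a borane and a carbonyl compound. The reacting carbon, C8, carries one hydrogen, a double bond to O5 and a single bond to a stereogenic carbon. That neighbouring carbon bears a methyl group, a hydrogen and a six-membered benzene ring, and the ring position opposite this attachment holds a methyl ester group. O5 is also bonded to B1, which carries three hydrogens, H1 among them, and has O5 as its fourth neighbour. The formal charges of the reactant are drawn on these two atoms: plus on O5 and minus on B1. The drawing calls for one new bond and one lost bond: H1-C8 forms and B1-H1 breaks, with H1 passing from B1 to C8 within the one molecule. C8-O5 drops to a single bond. In the product, C8 has four neighbours: the former H1, the hydrogen it already held, O5 and the stereogenic carbon. O5 is drawn with two single bonds, one to C8 and one to B1. B1 has three neighbours, namely O5 and its two remaining hydrogens. The product carries no formal charge on any atom. Nothing was optimised in a solvent model: the gas-phase geometries are kept, and the energy in such a model is computed on them as they are; one level serves throughout, B3LYP-D3(BJ)/def2-SVP, and the energies are electronic; each barrier stands above the reactant at its lowest located minimum. This step has a barrier of 16.5 kcal/mol in the gas phase and one of 18.3 kcal/mol in a conductor-like polarizable continuum model of toluene, a shift of +1.8 kcal/mol with the change of medium. Among the steps counted for the class, 257 in all, the median of the shifts is +1.5 kcal/mol, and +1.1 kcal/mol to +1.9 kcal/mol is the span of eight in ten; this step belongs to those counted and lies within that span. As for a further step of this class, add 1.5 kcal/mol to its barrier in the gas phase to estimate the one in the conductor-like model of toluene, plus or minus 0.4 kcal/mol, the span's greatest distance from the median; no error of a continuum model is in that margin, only the spread of the shift. Taking this step as the case, 16.5 kcal/mol plus 1.5 kcal/mol is 18.0 kcal/mol; the barrier computed in the conductor-like model of toluene is 18.3 kcal/mol; the gap, 0.3 kcal/mol, lies inside the margin; with nothing added the gap would be 1.8 kcal/mol.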